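Notes on one step, starting at the reactant end of the path, where the drawing shows two separate molecules. One is `CC(C)[C:7]#[N+:9][O-:4]`. C7 carries the isopropyl group and is triple-bonded to N9; N9 has the formal plus charge and O4, bonded to N9, the formal minus. The other is `CS[C:2]#[CH:6]`. C2 carries a sulfur with its methyl group and is triple-bonded to C6, the end carbon, which has one hydrogen. The drawn product is `CS[c:2]1[c:7](C(C)C)[n:9][o:4][cH:6]1`. It holds a ring of five atoms, and the isopropyl group and the sulfur stand on neighbouring ring carbons.

The step drawn here, read from left to right, is a 1,3-dipolar cycloaddition of a nitrile oxide to an alkyne.

Reading the labels across the arrow, two bonds form: C7-C2 and O4-C6. In the drawn ring, O4 is bonded to N9, N9 to C7, C7 to C2, C2 to C6 and C6 to O4. C6 keeps its hydrogen. C7-N9 and C2-C6 are triple bonds on the left of the arrow and ring bonds on the right.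

Conventions for these notes: unless the sentence names something else, read every energy as electronic energy at B3LYP-D3(BJ)/def2-SVP in the gas phase and every barrier as measured from the complex of the two partners. One more: the bond orders are of Wiberg's kind, in the IAO basis and the charges are IAO charges. The path runs in one stage.

Two pairs of atoms to watch, then: C7 with C2, and O4 with C6. Take those two pairs at this stop on the path: 24% into the stretch of the path in which the bonds change, the electronic energy at B3LYP-D3(BJ)/def2-SVP in the gas phase stands at 14.5 kcal/mol above the complex of the two partners; C7-C2 is 2.33 Å long (bond order 0.20), O4-C6 is 2.28 Å long (0.20).

Where does the transition state lie? 28% of the stretch of the path in which the bonds change lies before the transition state. How high does it stand? The calculation finds a barrier that comes to 14.7 kcal/mol in electronic energy above the complex of the two partners at B3LYP-D3(BJ)/def2-SVP in the gas phase. Right beside it comes a barrier that comes to 17.5 kcal/mol in electronic energy above the complex of the two partners at ωB97M-V/def2-TZVP//B3LYP-D3(BJ)/def2-SVP in the gas phase.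

C7-C2 and O4-C6 are the two bonds forming at this saddle point. How far have they come there? The two forming bonds have made 20% of their change in bond order at the transition state, on average: by that measure (under 40% early, over 60% late) it is early; where it lies on the way, in per cent of the stretch, is another measure.

Next stop on the path, with C7-C2 and O4-C6 once more: 48% into the stretch of the path in which the bonds change, the electronic energy at B3LYP-D3(BJ)/def2-SVP in the gas phase stands at 7.6 kcal/mol above the complex of the two partners; C7-C2 is 2.03 Å long (bond order 0.55), O4-C6 is 2.04 Å long (0.48).

The path goes on beyond the point at 48% of that stretch: the energy there is still 81.4 kcal/mol above the minimum at the product end of the path. For the whole step, the calculation gives a -73.8 kcal/mol reaction energy in electronic energy between the minima at the two ends of the path at B3LYP-D3(BJ)/def2-SVP in the gas phase.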